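`C[C:3]#[N+:7][O-:4].COC[CH:2]=[CH2:5]`

When the group on C3 changes across five members of one ring-forming reaction, which other computed quantity changes along with the barrier?

Each member starts from two molecules. One carries the chain C3, N7, O4, with C3 triple-bonded to N7 and O4 attached to N7; the formal charges are plus on N7 and minus on O4. The other molecule is the same in all five, `[CH2:5]=[CH:2]COC`, and its double bond joins C2 to C5. C2 carries the ether side chain, and C5 is a methylene end. Two bonds form, C3-C2 and O4-C5, and the reacting atoms form a ring of five atoms at the transition state. In the same step C3-N7 drops to a double bond and C2-C5 drops to a single bond. For the methyl member the whole step is `C[C:3]#[N+:7][O-:4].COC[CH:2]=[CH2:5]>>COC[C@@H:2]1[C:3](C)=[N:7][O:4][CH2:5]1`.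

What differs is the group on C3, and that group stands directly on a reacting atom. Three kinds can be told apart as drawn. In `C[C:3]#[N+:7][O-:4]`, `O=[N+]([O-])c1ccc([C:3]#[N+:7][O-:4])cc1` and `[O-:4][N+:7]#[C:3]c1ccc(F)cc1`, C3 is bonded to carbon: a saturated carbon in the methyl member, and a benzene ring in the 4-nitrophenyl and 4-fluorophenyl members, with the nitro group or the fluorine on the ring position opposite that bond. In `[O-:4][N+:7]#[C:3]Br`, the bromo member, C3 is bonded to a halogen, and in `C#[N+][O-]`, the hydrogen member, it carries hydrogen.

How high is the barrier in each case? The energies that answer this share one convention: barriers are counted from the separated molecules; unless something else is named they are given in electronic energy, in the gas phase, at ωB97M-V/def2-TZVP//B3LYP-D3(BJ)/def2-SVP. In the calculation, the lowest barrier in electronic energy above the separated molecules at ωB97M-V/def2-TZVP//B3LYP-D3(BJ)/def2-SVP in the gas phase in the series is 10.7 kcal/mol, for the bromo member. For two of the remaining members, the barrier in electronic energy above the separated molecules at ωB97M-V/def2-TZVP//B3LYP-D3(BJ)/def2-SVP in the gas phase for the methyl member, 13.6 kcal/mol, and that for the 4-nitrophenyl member, 14.0 kcal/mol, are about the same. For the other two, the barrier in electronic energy above the separated molecules at ωB97M-V/def2-TZVP//B3LYP-D3(BJ)/def2-SVP in the gas phase for the hydrogen member, 15.2 kcal/mol, and that for the 4-fluorophenyl member, 14.3 kcal/mol, are about the same. The five values cover a range of 4.5 kcal/mol between the lowest and the highest value of the barrier in electronic energy above the separated molecules at ωB97M-V/def2-TZVP//B3LYP-D3(BJ)/def2-SVP in the gas phase in the series.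

How far have the two new bonds come at the saddle point? The terms for this need fixing: by bond order is meant the Wiberg bond order in the IAO basis, by charge the IAO charge, at B3LYP-D3(BJ)/def2-SVP. The transition state is early in all five members. C3-C2 has made 27% of its change in bond order at the transition state of the bromo member, and O4-C5 has made 24% of its change in bond order. Turning to the same two bonds in another member, C3-C2 has made 30% of its change in bond order at the transition state of the hydrogen member, and O4-C5 has made 24% of its change in bond order.

What of the O4-C5 distance at the transition state? The optimised structures have O4-C5 at 2.32 Å at the transition state of the bromo member and O4-C5 at 2.37 Å at the transition state of the hydrogen member. The other three have O4-C5 at 2.26 Å at the transition state of the methyl member, O4-C5 at 2.28 Å at the transition state of the 4-nitrophenyl member and O4-C5 at 2.24 Å at the transition state of the 4-fluorophenyl member. Does the O4-C5 distance go along with the barrier here?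

Among the five members, in three of the six pairs that differ in both, the lower barrier in electronic energy above the separated molecules at ωB97M-V/def2-TZVP//B3LYP-D3(BJ)/def2-SVP in the gas phase goes with the shorter O4-C5 distance at the transition state, in the other three with the longer: the two do not go one way together.

Now the charge on C3, the atom that carries the varied group. In rising order of the charge on C3 at the transition state: the hydrogen member, -0.15 e; the bromo member, -0.12 e; the 4-fluorophenyl member, 0.03 e, and the 4-nitrophenyl member, 0.03 e, and the methyl member, 0.04 e, about the same. Does the charge on C3 go along with the barrier here?

Among the five members, in three of the six pairs that differ in both, the lower barrier in electronic energy above the separated molecules at ωB97M-V/def2-TZVP//B3LYP-D3(BJ)/def2-SVP in the gas phase goes with the more negative charge on C3 at the transition state, in the other three with the more positive: the two do not go one way together.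

Now the reaction energies, which compare the separate molecules on the two sides of the step. In rising order of the reaction energy in electronic energy between the separate, relaxed molecules of the two sides at ωB97M-V/def2-TZVP//B3LYP-D3(BJ)/def2-SVP in the gas phase: the bromo member, -58.4 kcal/mol; the 4-nitrophenyl member, -51.4 kcal/mol, and the 4-fluorophenyl member, -50.8 kcal/mol, about the same; the hydrogen member, -49.2 kcal/mol, and the methyl member, -48.9 kcal/mol, about the same. Does the reaction energy go along with the barrier across these five members?

Among the five members, in every pair that differs in both, the lower barrier in electronic energy above the separated molecules at ωB97M-V/def2-TZVP//B3LYP-D3(BJ)/def2-SVP in the gas phase goes with the lower reaction energy between the separate, relaxed molecules of the two sides; in one further pair the barrier differs though the reaction energy does not.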